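In the species `COC(=O)C[C-:9]([C:6](C)=[CH2:8])[N+:3](C)=[CH2:4]`, C9 carries a formal negative charge and N3 a formal positive charge. C9 bears the side chain with the ester group and is bonded to both C6 and N3. C6 bears a methyl group and the methylene end C8, to which it is double-bonded. N3 bears a methyl group and the methylene end C4, also by a double bond. The case under discussion is `COC(=O)C[C-:9]([C:6](C)=[CH2:8])[N+:3](C)=[CH2:4]>>COC(=O)C[C:9]1=[C:6](C)[CH2:8][CH2:4][N:3]1C`. The step drawn here, read from left to right, is a 1,5-electrocyclisation of a C-vinyl azomethine ylide. C4-C8 forms between the two methylene ends, so a ring closes through C9, C6 and N3. In the same step, C9-C6 rises to a double bond, while C6-C8 and N3-C4 each drop to a single bond. The product `COC(=O)CC1=C(C)CCN1C` has a five-membered ring.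

How high is the saddle point of this ring closure? How far does that height move from one kind of energy to the next? And what does the closure deliver at its end?

For the discussion that opens here, unless something else is named, barriers are counted from the reactant at its lowest located minimum and given in electronic energy, in the gas phase, at ωB97M-V/def2-TZVP//B3LYP-D3(BJ)/def2-SVP. The closure has a 7.8 kcal/mol barrier above the reactant at its lowest located minimum, in electronic energy at ωB97M-V/def2-TZVP//B3LYP-D3(BJ)/def2-SVP in the gas phase. Zero-point energy is the first term to enter, and the step then shows a 7.3 kcal/mol barrier above the reactant at its lowest located minimum, in electronic energy with zero-point energy at ωB97M-V/def2-TZVP//B3LYP-D3(BJ)/def2-SVP in the gas phase. The next kind of energy brings a 7.1 kcal/mol barrier above the reactant at its lowest located minimum, in enthalpy at ωB97M-V/def2-TZVP//B3LYP-D3(BJ)/def2-SVP in the gas phase. The calculation then places the saddle point at a 6.9 kcal/mol barrier above the reactant at its lowest located minimum, in free energy (harmonic, 1 atm) at ωB97M-V/def2-TZVP//B3LYP-D3(BJ)/def2-SVP in the gas phase. Going from electronic energy to free energy (harmonic, 1 atm) at B3LYP-D3(BJ)/def2-SVP in the gas phase moves the barrier, counted from the reactant at its lowest located minimum, by 0.9 kcal/mol: the two values count as about the same.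

The low modes can be handled differently. The treatment after Grimme places the entropy of each vibration between that of a harmonic oscillator and that of a free rotor, the softer vibrations closer to the rotor, while zero-point energy and enthalpy stay harmonic. With the low modes so treated, the closure has a 7.2 kcal/mol barrier above the reactant at its lowest located minimum, in free energy (low modes after Grimme, 1 atm) at ωB97M-V/def2-TZVP//B3LYP-D3(BJ)/def2-SVP in the gas phase.

The standard state remains. With that setting changed, the harmonic treatment yields a 6.9 kcal/mol barrier above the reactant at its lowest located minimum, in free energy (harmonic, 1 M) at ωB97M-V/def2-TZVP//B3LYP-D3(BJ)/def2-SVP in the gas phase. The same change under the Grimme treatment yields a 7.2 kcal/mol barrier above the reactant at its lowest located minimum, in free energy (low modes after Grimme, 1 M) at ωB97M-V/def2-TZVP//B3LYP-D3(BJ)/def2-SVP in the gas phase.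

The step ends in the ring. It has a -51.2 kcal/mol reaction energy between the minima at the two ends of the path, in electronic energy at ωB97M-V/def2-TZVP//B3LYP-D3(BJ)/def2-SVP in the gas phase. It also has a -44.8 kcal/mol reaction energy between the minima at the two ends of the path, in electronic energy at B3LYP-D3(BJ)/def2-SVP in the gas phase.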